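The question: `C#[N+][S-]` and `C#Cc1ccc(C(C)=O)cc1` can join in two ways, so which bonds does each way make, and what barrier does each have?

Both paths start from the same two molecules, and they differ only in which atom pairs with which. The labelled forms show the atoms concerned: `[CH:7]#[N+:6][S-:9]` and `CC(=O)c1ccc([C:4]#[CH:2])cc1`. In the chain, C7 carries a hydrogen and is triply bonded to N6; N6 carries the formal positive charge, and S9, at the far end, carries the formal negative charge. In the alkyne, C2 is the terminal carbon with its hydrogen, and C4 bears the benzene ring, with the acetyl group across from it on that ring. The chain has two ends, C7 and S9, and the triple bond has two ends, C2 and C4, so there are two ways of pairing them.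

On the substituted carbon at sulfur path, C7-C2 forms and S9-C4 forms: `[CH:7]#[N+:6][S-:9].CC(=O)c1ccc([C:4]#[CH:2])cc1>>CC(=O)c1ccc(-[c:4]2[s:9][n:6][cH:7][cH:2]2)cc1`. On the substituted carbon at carbon path the partners change places, so C7-C4 forms and S9-C2 forms: `[CH:7]#[N+:6][S-:9].CC(=O)c1ccc([C:4]#[CH:2])cc1>>CC(=O)c1ccc(-[c:4]2[cH:7][n:6][s:9][cH:2]2)cc1`. Two new bonds form on each path, and the atoms C7, N6 and S9 stay connected as a chain. Nothing leaves: every atom of both molecules stands in the product. C7-N6 and C2-C4 are drawn as triple bonds at the start and stand inside the new ring at the end.

Each product has a five-membered ring of sulfur, nitrogen and three carbons. The benzene ring stands on a carbon bonded to sulfur in `CC(=O)c1ccc(-[c:4]2[cH:2][cH:7][n:6][s:9]2)cc1`, and on a carbon bonded to two ring carbons in `CC(=O)c1ccc(-[c:4]2[cH:7][n:6][s:9][cH:2]2)cc1`. C2 and C7 keep their hydrogens on both paths. They are bonded to each other in the one product, and they sit on either side of C4 in the other.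

Three matters are open. How far have the new bonds come at each transition state? What barrier does each path have? And where do the two transition states differ at the reacting atoms?

For the bonds and atoms, note that bond orders are Wiberg bond orders in the IAO basis and charges are IAO charges, at B3LYP-D3(BJ)/def2-SVP. How far along its path does each saddle point lie? The transition state is early in both paths. The two new bonds of the substituted carbon at sulfur path are the place to look next. C7-C2 has made 20% of its change in bond order at the transition state of the substituted carbon at sulfur path, and S9-C4 has made 12% of its change in bond order. The other pairing has its own two bonds. C7-C4 has made 18% of its change in bond order at the transition state of the substituted carbon at carbon path, and S9-C2 has made 21% of its change in bond order. Are these two bonds in step? S9-C2 and C7-C4 are about equally far along at the transition state of the substituted carbon at carbon path.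

Now for the heights of the two saddle points. Throughout, barriers are counted from the separated molecules; unless something else is named they are given in electronic energy, in the gas phase, at ωB97M-V/def2-TZVP//B3LYP-D3(BJ)/def2-SVP. Each path has its own barrier, and the barrier in electronic energy above the separated molecules at ωB97M-V/def2-TZVP//B3LYP-D3(BJ)/def2-SVP in the gas phase on the substituted carbon at sulfur path, 11.1 kcal/mol, and that on the substituted carbon at carbon path, 10.1 kcal/mol, are about the same. Set against each other, the barrier in electronic energy above the separated molecules at ωB97M-V/def2-TZVP//B3LYP-D3(BJ)/def2-SVP in the gas phase of the substituted carbon at carbon path and that of the substituted carbon at sulfur path lie 1.0 kcal/mol apart, which counts as about the same. Can a single path be named on these two barriers? The substituted carbon at carbon path and the substituted carbon at sulfur path lie too close to name a winner. And the two products? The reaction energy in electronic energy between the separate, relaxed molecules of the two sides at ωB97M-V/def2-TZVP//B3LYP-D3(BJ)/def2-SVP in the gas phase on the substituted carbon at sulfur path, -89.4 kcal/mol, and that on the substituted carbon at carbon path, -89.2 kcal/mol, are about the same.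

Now for the atoms, starting with the two ends of the chain. At the carbon end, the charge on C7 at the transition state of the substituted carbon at sulfur path, -0.05 e, and that at the transition state of the substituted carbon at carbon path, -0.04 e, are about the same. At the sulfur end, the charge on S9 at the transition state of the substituted carbon at carbon path, 0.06 e, is more positive than that at the transition state of the substituted carbon at sulfur path, 0.02 e. The alkyne carbons carry charges too, and here the calculation has -0.23 e on C2 at the transition state of the substituted carbon at sulfur path beside 0.00 e on C4. The rival structure has -0.07 e on C4 at the transition state of the substituted carbon at carbon path beside -0.19 e on C2.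

Finally, the barrier in electronic energy above the separated molecules at B3LYP-D3(BJ)/def2-SVP in the gas phase on the substituted carbon at sulfur path, 5.3 kcal/mol, is lower than that on the substituted carbon at carbon path, 6.7 kcal/mol.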